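`O[CH:1]=[O:6].C/[CH:4]=[C:5](/C)N`

Which bonds have to be made and broken among C5-C1, C4-O6, C5-C4 and C1-O6 in `O[CH:1]=[O:6].C/[CH:4]=[C:5](/C)N>>C[CH:4]1[O:6][CH:1](O)[C:5]1(C)N`, and how far is the barrier of this step corrected? The steps classed with this one are steps that start from two molecules, taken from a public data set and computed anew; they share one pattern of bonds with it: a carbon-carbon bond forms, a carbon-oxygen bond forms, a carbon-carbon double bond becomes a single bond and a carbon-oxygen double bond becomes a single bond. In the steps of one class the same bonds change and the same ones share an atom; the members have at most 10 non-hydrogen atoms. The molecule `[O:6]=[CH:1]O` is formic acid. Its carbon C1 carries one hydrogen and a hydroxyl group and is double-bonded to O6, a carbonyl oxygen with no other substituent. The partner `C/[CH:4]=[C:5](/C)N` is an enamine, with C4 double-bonded to C5. C4 carries one hydrogen and a methyl group, and C5 carries a methyl group and an amino group. C5-C1 forms, joining C5 of the enamine to C1 of the acid. C4-O6 forms, joining C4 of the enamine to O6 of the acid. C5-C4 drops to a single bond, and C1-O6 drops to a single bond. At the saddle point the reacting atoms C1, O6, C4 and C5 form a ring of four atoms. The product `C[CH:4]1[O:6][CH:1](O)[C:5]1(C)N` holds a new ring of four atoms, with O6 as its one oxygen. In this ring C1 bears the hydroxyl group and one hydrogen, C4 bears its methyl group and one hydrogen, and C5 bears its methyl group and the amino group. One level throughout, B3LYP-D3(BJ)/def2-SVP, gas phase, geometries and harmonic frequencies included; in this class two molecules meet at the saddle point; each barrier is taken from the separated molecules. At absolute zero the vibrations still hold energy, the zero-point energy; its change up to the saddle point corrects the electronic barrier. In electronic energy the barrier is 58.0 kcal/mol, with zero-point energy 58.7 kcal/mol: this step's correction comes to +0.7 kcal/mol. 181 steps counted for the class: a median correction of +1.0 kcal/mol, four in five between +0.1 kcal/mol and +2.0 kcal/mol; this step's correction lies inside that range. With only the electronic barrier of a further step in hand: add 1.0 kcal/mol, keep 1.0 kcal/mol as margin; at least four of five counted steps lay inside. 58.0 kcal/mol plus 1.0 kcal/mol makes 59.0 kcal/mol; computed: 58.7 kcal/mol; the gap, 0.3 kcal/mol, lies inside the margin.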